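Read as drawn, the reactant `C=[C:3]([O:7]C)/[CH:4]=[C:1](\N)O` carries a methoxy group on C3 through the oxygen O7, and C3 also bears a terminal methylene group through a double bond. C4, a carbon with one hydrogen, links C3 to C1. C1 holds an amino group and a hydroxyl group. In the product `C=[C:3]=[CH:4][C:1](N)(O)[O:7]C` the methoxy oxygen stands on C1, which is now a saturated carbon with three heteroatom substituents, and C3 has become the middle carbon of an allene. The changes can be named from the two drawings. C1-O7 forms. C3-O7 breaks. C1-C4 drops to a single bond, and C3-C4 rises to a double bond. The reacting atoms C1, C4, C3 and O7 make up a ring of four atoms at the transition state.

From the structures alone, the forecaster reasoned that a shift of an oxygen across three carbons through so small a ring would be electronically awkward, and it expected a demanding climb. The forecaster argued that the amino and hydroxyl groups on C1 could stabilise positive charge there. It therefore expected the old carbon-oxygen bond to stretch and give way before the new one closes, with the oxygen carrying negative charge away. The forecaster pictured an ionisation followed by a recombination, a path that would run in two stages over a single saddle. It also expected the product to lie above the reactant, so that the saddle should come late. The two groups on C1 were thought to soften the barrier somewhat.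

Two conventions are needed for following the path: unless something else is named, an energy here is an electronic energy at B3LYP-D3(BJ)/def2-SVP in the gas phase, and a barrier is counted from the minimum at the reactant end of the path, and the bond orders are of Wiberg's kind, in the IAO basis.

The place to look on the reactant side is the pair of contacts that O7 makes with C3 and C1. In the calculation, 26% into the stretch of the path in which the bonds change, the electronic energy at B3LYP-D3(BJ)/def2-SVP in the gas phase stands at 49.1 kcal/mol above the minimum at the reactant end of the path; C1-O7 is 2.14 Å long (bond order 0.12), C3-O7 is 1.53 Å long (0.84).

What comes next is the top of the profile and its position. By the computed path, the transition state lies at 52% of the stretch of the path in which the bonds change. The climb to it amounts to a 63.0 kcal/mol barrier in electronic energy above the minimum at the reactant end of the path at B3LYP-D3(BJ)/def2-SVP in the gas phase. A single-point energy on the same geometries yields a 63.6 kcal/mol barrier in electronic energy above the minimum at the reactant end of the path at ωB97M-V/def2-TZVP//B3LYP-D3(BJ)/def2-SVP in the gas phase. On the height, the blind forecast of 40.0 kcal/mol for the barrier in electronic energy above the minimum at the reactant end of the path at B3LYP-D3(BJ)/def2-SVP in the gas phase was 23.0 kcal/mol too low. The blind forecast that the transition state would be late does not hold: judged by how far the bond changes have come, the transition state is central.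

Beyond the saddle the same two contacts of O7 remain the thing to watch, now on the product side. Here, 77% into the stretch of the path in which the bonds change, the electronic energy at B3LYP-D3(BJ)/def2-SVP in the gas phase stands at 52.2 kcal/mol above the minimum at the reactant end of the path; C1-O7 is 1.74 Å long (bond order 0.61), C3-O7 is 2.15 Å long (0.12).

How do the two carbon-oxygen bonds share the stretch between these points? The midpoints of the two changes can be located: C3-O7 reaches half of its change at 47% of the stretch of the path in which the bonds change, and C1-O7 reaches half of its change at 61% of that stretch. As regards the sequence, the blind forecast that C3-O7 would change before C1-O7 along the path has the numbers leaning in its favour: they put C3-O7 ahead, though not by enough on every measure for a firm call. Regarding the number of stages, the forecast that the path would run in two stages does not hold: along the path the bonds change in one stage.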